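Here is today's case on the board: `CC(C)=[S:1].CC(C)[C:9](=[O:8])[O:4][OH:2]>>CC(C)=[S:1]=[O:2].CC(C)[C:9]([OH:8])=[O:4]`. What would you think first on seeing these two structures? The forecaster thought of a soft sulfur S1 attacking O2 of the peroxide.

As drawn, from left to right, this step is an oxidation of a thiocarbonyl compound at sulfur to a sulfine (a thiocarbonyl oxide) by a peracid.

Partner A is `CC(C)=[S:1]`, which bears S1, and partner B is `CC(C)[C:9](=[O:8])[O:4][OH:2]`, which bears O2, O4, H2, O8 and C9.

Read the structures with me. In partner A, S1 is double-bonded to a carbon that bears two methyl groups. In partner B, O2 carries H2 and is bonded to O4. O4 sits on C9, which also carries the carbonyl oxygen O8 and an isopropyl group. Which bonds must change? S1-O2 and H2-O8 form, O2-H2 and O2-O4 break, O4-C9 rises to a double bond and C9-O8 drops to a single bond. Follow the hydrogen with your finger: H2 leaves O2 and ends on O8.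

Now stay with the forecaster for a moment. The forecaster reasoned that the two methyl groups should push electron density toward sulfur and make its lone pairs more available. The forecaster judged that the isopropyl group on C9 would change the peracid very little. It expected the step to release much energy because the sulfur could expand its bonding and the acid would be a very good leaving fragment. What barrier would go with that? The forecaster concluded that a soft sulfur on such an exothermic path should face a barrier well below that of an alkene epoxidation. The forecaster inferred that the transition state should come early on such a path. And how would H2 look there? The forecaster expected H2 to stay essentially bonded to O2 and only slightly stretched. It also expected the approach of H2 to O8 to be a long contact.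

Before you see any height, one convention for the energies: unless the sentence names something else, read every energy as electronic energy at ωB97M-V/def2-TZVP on geometries from B3LYP-D3(BJ)/def2-SVP in the gas phase and every barrier as measured from the complex of the two partners. The step comes with a -56.3 kcal/mol reaction energy in electronic energy between the minima at the two ends of the path at ωB97M-V/def2-TZVP//B3LYP-D3(BJ)/def2-SVP in the gas phase.

How high is the climb to the saddle point? Keeping the structures of the saddle point and of the minima on both sides as B3LYP-D3(BJ)/def2-SVP gave them, the barrier in electronic energy above the complex of the two partners in the gas phase is 16.3 kcal/mol at B3LYP-D3(BJ)/def2-SVP, 28.6 kcal/mol at M06-2X/6-31G(d), 15.4 kcal/mol at PBE0-D3(BJ)/def2-TZVP, 22.1 kcal/mol at ωB97X-D/def2-TZVP and 23.2 kcal/mol at ωB97M-V/def2-TZVP. The blind forecast of 10.0 kcal/mol for the barrier in electronic energy above the complex of the two partners at ωB97M-V/def2-TZVP//B3LYP-D3(BJ)/def2-SVP in the gas phase turned out 13.2 kcal/mol too low.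

Now look at the saddle point itself, starting with the hydrogen. The optimised structure has H2-O8 measuring 1.69 Å at the transition state. The forecast of 1.55 Å for H2-O8 turned out 0.14 Å too short. On the side H2 departs from, you find O2-H2 measuring 0.99 Å at the reactant end of the path and O2-H2 measuring 1.00 Å at the transition state. The forecast of 1.02 Å for O2-H2 turned out 0.02 Å too long, which counts as a hit.

Around O2 you then find S1-O2 measuring 2.17 Å and O2-O4 measuring 1.83 Å.

For the next part, a note on the scale: the bond orders are of Wiberg's kind, in the IAO basis and the charges are IAO charges, at B3LYP-D3(BJ)/def2-SVP. How far has each bond come? O2-O4 stands at 47% of its change in bond order at the transition state, and S1-O2 stands at 37% of its change in bond order. For the two bonds around H2, H2-O8 stands at 19% of its change in bond order, and O2-H2 stands at 8% of its change in bond order. What about the sequence? Along the path O2-O4 changes before H2-O8, and along the path H2-O8 and O2-H2 change together.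

Where does all this leave the saddle point on the path? The four forming and breaking bonds have made 28% of their change in bond order on average at the transition state. The blind forecast that the transition state would be early holds: the saddle point is early.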